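Start with the frontier orbitals of the two molecules in front of you. Partner A is `[CH:4]#[C:5]C`, which bears C4 and C5, and partner B is `[OH:6][S:8]C1OCCO1`, which bears H6, O6 and S8. The calculation places the HOMO of partner A at -7.3 eV at B3LYP-D3(BJ)/def2-SVP and the LUMO of partner A at 1.3 eV at B3LYP-D3(BJ)/def2-SVP. Beside them stand the HOMO of partner B at -6.3 eV at B3LYP-D3(BJ)/def2-SVP and the LUMO of partner B at -0.2 eV at B3LYP-D3(BJ)/def2-SVP.

Now look at what the two molecules make, as drawn: `C[C:5]#[CH:4].C1COC([S:8][OH:6])O1>>C[C:5](=[CH2:4])[S@:8](C1OCCO1)=[O:6]`. As drawn, from left to right, this step is a syn addition of a sulfenic acid to an alkyne over five centres, giving the vinyl sulfoxide.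

What has to change? Read the drawing. Two bonds form and one breaks: C4-H6 and C5-S8 are new, and O6-H6 is lost. The triple bond C4-C5 drops to a double bond, and the single bond O6-S8 rises to a double bond. C5 carries the methyl group, and C4 carries its one hydrogen. A five-membered ring with two oxygen atoms hangs on the sulfur. That leaves you with open questions. Do the three bonds change in one go, or does one run ahead? Where between the two ends does the transition state lie? Which partner gives electrons?

Go to the transition state. The optimised structure has 1.42 Å for C4-H6 and 2.40 Å for C5-S8 and 1.18 Å for O6-H6 at the transition state. For scale, the path starts from an O6-H6 distance of 0.98 Å at the reactant end of the path and ends with a C4-H6 distance of 1.09 Å at the product end of the path and a C5-S8 distance of 1.83 Å.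

How far has each bond come? By bond order is meant the Wiberg bond order in the IAO basis, by charge the IAO charge, at B3LYP-D3(BJ)/def2-SVP. C4-H6 has made 40% of its change in bond order at the transition state, and O6-H6 has made 42% of its change in bond order. O6-H6 and C4-H6 are about equally far along at the transition state. Next, the carbon-sulfur bond: C5-S8 has made 42% of its change in bond order at the transition state. On average the three forming and breaking bonds stand at 41% of their change in bond order, and this is a central transition state. Along the path the bonds change in one stage.

And what moves at the saddle point? The structure has a single imaginary frequency of 1037i cm-1. C4-H6 makes up 52% of the stretching of the three forming and breaking bonds in the imaginary mode, and O6-H6 makes up 47% of the stretching of the three forming and breaking bonds in the imaginary mode. C5-S8 makes up 1% of the stretching of the three forming and breaking bonds in the imaginary mode.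

Back to the electrons. Between the orbitals, the gap from the HOMO of partner B to the LUMO of partner A at B3LYP-D3(BJ)/def2-SVP, 7.6 eV, is larger than the gap from the HOMO of partner A to the LUMO of partner B at B3LYP-D3(BJ)/def2-SVP, 7.1 eV. The charges say that partner B has given up 0.12 e of charge at the transition state, and partner A has taken up 0.12 e of charge at the transition state.

How high is the climb? Here the level is PBE0-D3(BJ)/def2-SVP//B3LYP-D3(BJ)/def2-SVP in the gas phase, energies are told in electronic energy and a barrier is measured from the complex of the two partners, save where something else is named. The calculation gives a 13.6 kcal/mol barrier at PBE0-D3(BJ)/def2-SVP//B3LYP-D3(BJ)/def2-SVP in the gas phase, in electronic energy, above the complex of the two partners.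

What does it cost to bend each partner into shape? Here the electronic distortion energy of partner A at B3LYP-D3(BJ)/def2-SVP in the gas phase, 19.1 kcal/mol, is smaller than that of partner B, 23.3 kcal/mol. Set against that cost is an electronic interaction energy of -34.0 kcal/mol between the two distorted partners at the transition state at B3LYP-D3(BJ)/def2-SVP in the gas phase.

Where does the step end? It closes with a reaction energy of -20.7 kcal/mol at PBE0-D3(BJ)/def2-SVP//B3LYP-D3(BJ)/def2-SVP in the gas phase, in electronic energy, between the minima at the two ends of the path.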